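`COC(=O)O[c:6]1[c:9]([O:3][CH2:2][CH:13]=[CH2:1])[cH:7][cH:10][cH:12][cH:4]1`

The six-membered carbon ring of the reactant carries two oxygen groups on neighbouring atoms. C9 bears O3, and O3 bears the allyl chain, which runs from the methylene carbon C2 through C13 to the terminal methylene carbon C1. C6 bears the methyl carbonate group. The step as drawn is `COC(=O)O[c:6]1[c:9]([O:3][CH2:2][CH:13]=[CH2:1])[cH:7][cH:10][cH:12][cH:4]1>>COC(=O)O[C@:6]1([CH2:1][CH:13]=[CH2:2])[C:9](=[O:3])[CH:7]=[CH:10][CH:12]=[CH:4]1`.

What has to change between the two sides? C6-C1 forms and O3-C2 breaks. C9-O3 rises to a double bond, C2-C13 rises to a double bond, and C13-C1 drops to a single bond. The product keeps its six-membered carbon ring, and C6 there bears the carbonate group and the allyl chain, now attached through C1. As drawn, from left to right, this step is a Claisen-type [3,3]-sigmatropic rearrangement of an allyl vinyl or allyl aryl ether, sulfide or amine.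

Where was the saddle point found, and what shape does it have? The saddle point and the minima on both sides were optimised at B3LYP-D3(BJ)/def2-SVP in the gas phase. At the saddle point, the six atoms of the ring in which the bonds form and break lie roughly as in the boat form of cyclohexane.

How high is the barrier on these structures? For the energies, here the level is B3LYP-D3(BJ)/def2-SVP in the gas phase, energies are told in electronic energy and a barrier is measured from the reactant at its lowest located minimum, save where something else is named. The calculation arrives at a 37.4 kcal/mol barrier in electronic energy above the reactant at its lowest located minimum at B3LYP-D3(BJ)/def2-SVP in the gas phase. For the step from end to end, it has a reaction energy of 12.1 kcal/mol in electronic energy between the reactant and the product, each at its lowest located minimum at B3LYP-D3(BJ)/def2-SVP in the gas phase.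

What does B3LYP-D3(BJ)/def2-TZVP give as single points on those structures? The saddle point stands at a 36.2 kcal/mol barrier in electronic energy above the reactant at its lowest located minimum at B3LYP-D3(BJ)/def2-TZVP//B3LYP-D3(BJ)/def2-SVP in the gas phase. The two ends are separated by a reaction energy of 10.3 kcal/mol in electronic energy between the reactant and the product, each at its lowest located minimum at B3LYP-D3(BJ)/def2-TZVP//B3LYP-D3(BJ)/def2-SVP in the gas phase. In this calculation, with B3LYP-D3(BJ)/def2-SVP as the reference, B3LYP-D3(BJ)/def2-TZVP//B3LYP-D3(BJ)/def2-SVP gives a barrier, counted from the reactant at its lowest located minimum, that is 1.2 kcal/mol lower, in electronic energy in the gas phase.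

And what does B3LYP/6-31G(d) give on the same structures? Here the saddle point stands at a 40.7 kcal/mol barrier in electronic energy above the reactant at its lowest located minimum at B3LYP/6-31G(d)//B3LYP-D3(BJ)/def2-SVP in the gas phase. The two ends are separated by a reaction energy of 11.7 kcal/mol in electronic energy between the reactant and the product, each at its lowest located minimum at B3LYP/6-31G(d)//B3LYP-D3(BJ)/def2-SVP in the gas phase. For this level, with B3LYP-D3(BJ)/def2-SVP as the reference, B3LYP/6-31G(d)//B3LYP-D3(BJ)/def2-SVP gives a barrier, counted from the reactant at its lowest located minimum, that is 3.3 kcal/mol higher, in electronic energy in the gas phase.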